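Let us put on the board what the forecaster can see, and what it cannot. It sees two reactants, `[H]/[N:5]=[C:4](/C)C=C` and `[H]/N=[C:1](\C)[NH2:7]`, and one product, `[H]/N=[C:1](\C)[C:4](C)(C=C)[NH:5][NH2:7]`. It is told which bonds change, and it has no number from any calculation.

We read the drawings ourselves. In the reactants C4 is double-bonded to N5 and carries a methyl and a vinyl group. C1 carries a methyl group, an imine nitrogen and the amino nitrogen N7. In the product C1-C4 is a new bond, N7-N5 is a new bond, and C1-N7 is lost. The reacting atoms C1, C4, N5 and N7 make a ring of four atoms at the transition state.

Now the forecaster's argument. The forecaster reasoned that C1-N7 is a strong bond, conjugated within the amidine, and that the nitrogen-nitrogen link made in exchange is weak. It reasoned that the polarity is mismatched, with a nucleophilic nitrogen having to bond to nitrogen and an electrophilic carbon to another electrophilic carbon. The forecaster thought a four-membered arrangement of this kind has no favourable orbital layout, so the barrier should be very high. The forecaster judged the step to cost a good deal of energy, so the transition state should look like the product. C1-N7 was expected to be largely broken there, with the amino group being handed to N5. The forecaster argued that C1 would then have imidoyl character and bind C4 readily, and that the vinyl group would stabilise whatever develops at C4. It therefore expected C1-C4 to stand close to its length in the product. On both counts the forecaster concluded that the transition state would be late.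

The saddle point and the energies are the RGD1 data set's: electronic energies at B3LYP-D3/TZVP in the gas phase, each side as the set optimised it, each molecule on its own. The set assigned the saddle point to this reaction with a trained classifier and reports no path followed from it at a DFT level. Bond orders (Wiberg, IAO basis) and IAO charges are ours, at B3LYP-D3(BJ)/def2-SVP on the set's geometries.

We begin with the carbon-carbon contact, where the optimised saddle point has C1-C4 at 2.32 Å at the transition state. The forecast of 1.75 Å for C1-C4 is 0.57 Å shorter than the calculated value. For the bond from C1 to the amino nitrogen the same geometry shows C1-N7 at 1.51 Å. On this second distance: the forecast of 2.15 Å for C1-N7 is 0.64 Å longer than the calculated value. The third side of the ring is N7-N5 at 1.59 Å.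

Next we ask how far each bond has come in bond order. C1-C4 stands at 24% of its change in bond order, and C1-N7 stands at 26% of its change in bond order. N7-N5 stands at 77% of its change in bond order. On average the three forming and breaking bonds stand at 42% of their change in bond order. As to where the saddle point sits, the blind forecast that the transition state would be late does not hold: the saddle point is central.

That leaves the energies. Between the two sides the calculation finds a 23.6 kcal/mol reaction energy. For the way back we have a reverse barrier of 61.2 kcal/mol above the product. In the forward direction the climb comes out as a barrier of 84.9 kcal/mol above the separate reactants. The blind forecast of 92.0 kcal/mol for the barrier lies 7.1 kcal/mol over the calculated value.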